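I read the drawing before anything else: `CO[C:3]1=[CH:4][C@@H:2](CC#N)[C:9]1=O>>CO[C:3](/[CH:4]=[CH:2]/CC#N)=[C:9]=O`. On the left I count a ring of four carbons: C3, C4, C2 and C9. C3 carries the methoxy group. C2 carries a hydrogen and a methylene with the cyano group on it. C4 carries a hydrogen. C9 carries the carbonyl oxygen.

On the right the ring is gone. C9-C2 breaks. C9-C3 rises to a double bond. C4-C2 rises to a double bond. C3-C4 drops to a single bond. As drawn, from left to right, this step is an electrocyclic ring opening of a cyclobutenone to a vinylketene.

How high is the saddle point between these two structures? How far does that number differ from level to level? I fix the geometries now. The saddle point and the minima on both sides were optimised at B3LYP-D3(BJ)/def2-SVP in the gas phase. Every other level is a single point on those geometries. What follows is electronic energy at B3LYP-D3(BJ)/def2-SVP in the gas phase wherever nothing else is named, with each barrier counted from the reactant at its lowest located minimum.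

I take the shifts before the barriers. I begin with the level whose name stands nearest. Going from B3LYP-D3(BJ)/def2-SVP to B3LYP/def2-SVP//B3LYP-D3(BJ)/def2-SVP, in electronic energy in the gas phase, moves the barrier, counted from the reactant at its lowest located minimum, by 0.4 kcal/mol, which counts as about the same.

Now I turn to three levels whose names open alike. Going from B3LYP-D3(BJ)/def2-SVP to M06-2X/6-31G(d)//B3LYP-D3(BJ)/def2-SVP, in electronic energy in the gas phase, raises the barrier, counted from the reactant at its lowest located minimum, by 4.8 kcal/mol. Then, going from B3LYP-D3(BJ)/def2-SVP to M06-2X/6-311+G(d,p)//B3LYP-D3(BJ)/def2-SVP, in electronic energy in the gas phase, raises the barrier, counted from the reactant at its lowest located minimum, by 4.0 kcal/mol. Then, going from B3LYP-D3(BJ)/def2-SVP to M06-2X/def2-TZVP//B3LYP-D3(BJ)/def2-SVP, in electronic energy in the gas phase, raises the barrier, counted from the reactant at its lowest located minimum, by 3.7 kcal/mol.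

One level remains. Going from B3LYP-D3(BJ)/def2-SVP to PBE0-D3(BJ)/def2-TZVP//B3LYP-D3(BJ)/def2-SVP, in electronic energy in the gas phase, raises the barrier, counted from the reactant at its lowest located minimum, by 2.4 kcal/mol.

Now I write down the barriers themselves, in the same order. The step starts with a barrier of 29.7 kcal/mol in electronic energy above the reactant at its lowest located minimum at B3LYP-D3(BJ)/def2-SVP in the gas phase. Beside that stands a barrier of 30.1 kcal/mol in electronic energy above the reactant at its lowest located minimum at B3LYP/def2-SVP//B3LYP-D3(BJ)/def2-SVP in the gas phase. Then comes a barrier of 34.4 kcal/mol in electronic energy above the reactant at its lowest located minimum at M06-2X/6-31G(d)//B3LYP-D3(BJ)/def2-SVP in the gas phase. Next comes a barrier of 33.7 kcal/mol in electronic energy above the reactant at its lowest located minimum at M06-2X/6-311+G(d,p)//B3LYP-D3(BJ)/def2-SVP in the gas phase. I add a barrier of 33.4 kcal/mol in electronic energy above the reactant at its lowest located minimum at M06-2X/def2-TZVP//B3LYP-D3(BJ)/def2-SVP in the gas phase. The row closes with a barrier of 32.1 kcal/mol in electronic energy above the reactant at its lowest located minimum at PBE0-D3(BJ)/def2-TZVP//B3LYP-D3(BJ)/def2-SVP in the gas phase.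

What lies between the ring and the open chain themselves? I keep the same order here. The step has a reaction energy in electronic energy between the separate, relaxed molecules of the two sides at B3LYP-D3(BJ)/def2-SVP in the gas phase that comes to 9.7 kcal/mol. Beside that stands a reaction energy in electronic energy between the separate, relaxed molecules of the two sides at B3LYP/def2-SVP//B3LYP-D3(BJ)/def2-SVP in the gas phase that comes to 9.5 kcal/mol. Then comes a reaction energy in electronic energy between the separate, relaxed molecules of the two sides at M06-2X/6-31G(d)//B3LYP-D3(BJ)/def2-SVP in the gas phase that comes to 12.9 kcal/mol. Next comes a reaction energy in electronic energy between the separate, relaxed molecules of the two sides at M06-2X/6-311+G(d,p)//B3LYP-D3(BJ)/def2-SVP in the gas phase that comes to 11.3 kcal/mol. I add a reaction energy in electronic energy between the separate, relaxed molecules of the two sides at M06-2X/def2-TZVP//B3LYP-D3(BJ)/def2-SVP in the gas phase that comes to 10.1 kcal/mol. The row closes with a reaction energy in electronic energy between the separate, relaxed molecules of the two sides at PBE0-D3(BJ)/def2-TZVP//B3LYP-D3(BJ)/def2-SVP in the gas phase that comes to 13.5 kcal/mol.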